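B: Where does the proton stand at the transition state of this step?

A: Take the drawn reaction: `c1c(C(=O)N2CCC(/C=C\C(C)(O)C)([OH:5])CC2)cccc1.Cn1cc[n+:7](c1)[C:1](=O)C.CC([O-:8])=O>>C[C:1]([O:5]C1(CCN(CC1)C(=O)c1ccccc1)/C=C\C(C)(O)C)=O.C([OH:8])(=O)C.n1(cc[n:7]c1)C`

B: What is it, as drawn?

A: What happens here is an acyl transfer from an acyl imidazolium ion to an alcohol, with a carboxylate taking the proton.

B: Then name the changes on the acetyl side.

A: At C1, O5-C1 forms and C1-N7 breaks. C1 carries a methyl group and a carbonyl oxygen on both sides of the arrow. N7 bears the formal positive charge in the ring of the acetyl methylimidazolium; in the products it is a ring nitrogen of neutral methylimidazole.

B: The substrate has two hydroxyl groups. Which one reacts?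

A: O5, the one on a carbon of the six-membered ring, a ring that also holds a nitrogen with a benzoyl group. That ring carbon bears the alkene chain. The other hydroxyl group, on the chain carbon with two methyl groups, stays as drawn in the product.

B: And the proton?

A: O5-H5 breaks and H5-O8 forms. O8 is an oxygen of the acetate, which carries the formal negative charge. In the products the former H5 sits on O8 in acetic acid.

B: So the proton and the acetyl group both change partners in the same step. In the one picture at the transition state, how far is H5 from each oxygen?

A: For H5, the computed structure shows an O5-H5 separation of 1.29 Å in the transition structure and H5-O8 at 1.14 Å at the transition state. Beside these stand O5-H5 at 0.98 Å in the path's first minimum and H5-O8 at 0.98 Å at the end of the path.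

B: And does C1 hold both O5 and N7 in that picture?

A: Around C1 the computation finds O5-C1 of length 1.88 Å at the saddle point and C1-N7 at 1.53 Å in the transition state. Their partners in the outer pictures are O5-C1 at 1.36 Å at the path's product end and C1-N7 at 1.46 Å at the path's start.

B: How much bonding do those distances carry?

A: Here the bond orders are Wiberg's, by GFN2-xTB. For the proton, the saddle point shows O5-H5 with a bond order of 0.30 in the transition state and H5-O8 with a bond order of 0.52. For the acetyl carbon, the computed values are O5-C1 with a bond order of 0.40 and C1-N7 with a bond order of 0.80.

B: Now the energy. How high does the barrier lie?

A: Structures and energies come from OrbMol v2, a neural network potential. The potential mimics ωB97M-V/def2-TZVPD. A small network trained on like steps at the potential's target DFT level corrected the electronic energies. Throughout, gas-phase electronic energy is meant, counted from the reactant-side minimum; at the reactant end the molecules lie together as one complex. The step has a barrier that comes to 12.9 kcal/mol. One conformer and arrangement of the partners was followed, and a lower one may exist.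

B: And where does the step end?

A: The calculation assigns it a reaction energy of -14.3 kcal/mol between the path's two minima, with the products still together as one complex. The electronic energies contain no zero-point energy, and a hydrogen moves in this step. At the end of this path the imidazole has left the carbon; a shallow tetrahedral adduct on the way is not ruled out at the reference level.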